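Cyano member: `C[B:8](C)[O:2][C:3](C#N)=[CH2:7].[CH2:9]=[O:1]>>C[B:8](C)[O:1][CH2:9][CH2:7][C:3](C#N)=[O:2]`

Cyclopropyl member: `C[B:8](C)[O:2][C:3](C1CC1)=[CH2:7].[CH2:9]=[O:1]>>C[B:8](C)[O:1][CH2:9][CH2:7][C:3](C1CC1)=[O:2]`

The two reactions shown share their class: either one, taken from left to right as drawn, is an aldol addition of a boron enolate to an aldehyde over a ring of six in which boron passes from the enolate's oxygen to the aldehyde's.

The single change between the two structures: C3 carries a cyano group in the cyano member and a cyclopropyl group in the cyclopropyl member. Left-hand side of each reaction: two separate molecules. One is the boron enolate, where C3 is double-bonded to the methylene end C7 and singly bonded to O2, and O2 carries B8 with its two methyl groups. The other is the aldehyde, with C9 double-bonded to O1. Right-hand side: one open chain, with B8 on O1, then C9, C7 and C3 in a row, and O2 now a carbonyl oxygen on C3. New on the right are C7-C9 and B8-O1; O2-B8 is gone. C3-O2 rises to a double bond, while C7-C3 and O1-C9 each drop to a single bond. Where the changed group sits, on both sides: directly on C3, so on an atom whose bonds change. On the left, that atom is the enolate carbon joined to O2 and C7; on the right, it is the carbonyl carbon. The group's own bond to C3 is drawn alike on both sides.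

The reaction energies compared are electronic ones, for the gas phase; the structures of reactants and products were optimised once, at B3LYP-D3(BJ)/def2-SVP, and both levels use them; right-hand side less left-hand side, taken between the separate, relaxed molecules of the two sides: that is either member's reaction energy; reaction energies are ranked with their signs, the more negative being the lower, and not ranked at 1.0 kcal/mol or less apart.

At B3LYP-D3(BJ)/def2-SVP the reaction energy of the cyano member is -31.4 kcal/mol and that of the cyclopropyl member -38.7 kcal/mol, so that the cyclopropyl member lies 7.3 kcal/mol lower.

The cyano member has a reaction energy of -30.1 kcal/mol at ωB97M-V/def2-TZVP, the cyclopropyl member one of -37.1 kcal/mol, so that the cyclopropyl member lies 7.0 kcal/mol lower.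

Run the cyclopropyl member's reaction forwards and the cyano member's backwards, on paper: the energy of that exchange is the cyclopropyl member's reaction energy less the cyano member's.

The step from B3LYP-D3(BJ)/def2-SVP to ωB97M-V/def2-TZVP changes the reaction energy of the cyano member by +1.3 kcal/mol and that of the cyclopropyl member by +1.6 kcal/mol; the difference was -7.3 kcal/mol and becomes -7.0 kcal/mol: a change of 0.3 kcal/mol.

From 38 reactions of this class 43 pairs were formed and counted: the median shift of a reaction energy is 1.4 kcal/mol in size, the median change of a difference 0.3 kcal/mol; eight in ten differences change by 0.8 kcal/mol or less; ranking is possible at B3LYP-D3(BJ)/def2-SVP for 29 pairs: at ωB97M-V/def2-TZVP the ranking comes out the same in 27, opposite in none, too close to call in 2; this pair is one of the pairs counted for the class.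

For a pair of the class that was not counted, carry the difference at B3LYP-D3(BJ)/def2-SVP over unchanged; eight times out of ten the difference at ωB97M-V/def2-TZVP lies within 0.8 kcal/mol of that; of the 29 ranked pairs the ranking survives in 27; one reaction energy alone shifts by 1.4 kcal/mol in the median, at least double the 0.3 kcal/mol of a difference; the accuracy of either level is not what these counts test.

Held against that rule, this pair's difference changes by 0.3 kcal/mol, within the rule's 0.8 kcal/mol; and the cyclopropyl member keeps the lower reaction energy from B3LYP-D3(BJ)/def2-SVP to ωB97M-V/def2-TZVP.

How often such an estimate holds was counted on some computed cases of the class; for further cases it may hold less often.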